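`CC(C)(C)[C:5]1=[C:2](C)[CH2:6][S:4](=O)(=O)[CH2:8]1>>CC(C)(C)[C:5]([C:2](C)=[CH2:6])=[CH2:8].O=[S:4]=O` is the tert-butyl member and `C[C:2]1=[C:5](F)[CH2:8][S:4](=O)(=O)[CH2:6]1>>C[C:2]([C:5](F)=[CH2:8])=[CH2:6].O=[S:4]=O` the fluoro member. The two reactions shown share their class: either one, taken from left to right as drawn, is a cheletropic loss of sulfur dioxide from a 3-sulfolene to a diene.

The single change between the two structures is the group on C5: a tert-butyl group in the tert-butyl member, a fluorine atom in the fluoro member. On the left-hand side of each reaction stands one molecule, a five-membered ring of four carbon atoms and one sulfur atom, with two oxygen atoms on the sulfur. On the right-hand side stand two molecules: sulfur dioxide, which holds S4, and an open-chain diene, which holds the four ring carbons. The same bonds change in both members. Two bonds break, C8-S4 and C6-S4, and this opens the ring. C5-C2, the ring's double bond, drops to a single bond. C8-C5 rises to a double bond, and so does C2-C6; C8 and C6 are the methylene ends of the diene. The changed group sits on C5, an atom of both C5-C2 and C8-C5. S4 is bonded to neither C5 nor the group on either side; on the left-hand side, C8 stands between C5 and S4.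

The four numbers rest on the structures optimised at B3LYP-D3(BJ)/def2-SVP; only the level changes; the reaction energies stay electronic and in the gas phase; for both members the reaction energy is taken between the separate, relaxed molecules of the two sides, right-hand side less left-hand side; two reaction energies within 1.0 kcal/mol of each other are too close to call; otherwise the more negative one is named as the lower.

For the reaction energy at M06-2X/def2-TZVP the calculation returns 18.8 kcal/mol for the tert-butyl member and 14.3 kcal/mol for the fluoro member; the fluoro member's reaction energy is the lower of the two, by 4.5 kcal/mol.

At ωB97M-V/def2-TZVP the reaction energy of the tert-butyl member is 19.3 kcal/mol and that of the fluoro member 15.1 kcal/mol; the difference comes to 4.2 kcal/mol, and the lower value belongs to the fluoro member.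

Subtracting the tert-butyl member's reaction energy from the fluoro member's gives the energy of a formal exchange: the fluoro member's reaction forwards, the tert-butyl member's backwards.

From M06-2X/def2-TZVP to ωB97M-V/def2-TZVP, +0.5 kcal/mol is the shift of the tert-butyl member's reaction energy and +0.8 kcal/mol that of the fluoro member's: the difference goes from -4.5 kcal/mol to -4.2 kcal/mol, a change of 0.3 kcal/mol.

Within the class (397 counted pairs from 293 reactions), a pair's difference changes by a median of 0.2 kcal/mol, against 0.9 kcal/mol for a reaction energy alone, both as sizes; in eight pairs out of ten the change is 0.5 kcal/mol or less; 300 pairs can be ranked at M06-2X/def2-TZVP, and at ωB97M-V/def2-TZVP the ranking is unchanged in 285, reversed in none and lost, as too close, in 15; this pair was itself counted.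

For one more pair from the class, the difference at M06-2X/def2-TZVP serves as the estimate at ωB97M-V/def2-TZVP, to within 0.5 kcal/mol eight times out of ten; of the 300 ranked pairs the ranking survives in 285; for a single reaction energy the median shift is 0.9 kcal/mol, two times the difference's 0.2 kcal/mol or more; the counts compare one setting with the other and give no verdict on either level.

The rule, applied to this pair, misses by 0.3 kcal/mol, within the 0.5 kcal/mol allowed; and the fluoro member keeps the lower reaction energy from M06-2X/def2-TZVP to ωB97M-V/def2-TZVP.

How often such an estimate holds was counted on some computed cases of the class; for further cases it may hold less often.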